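`C[CH2:7][OH:1].CC(C)[N:6]=[CH2:8]>>C[CH:7]=[O:1].CC(C)[NH:6][CH3:8]`

`C[CH2:7][OH:1].Clc1ccc([N:6]=[CH2:8])cc1>>C[CH:7]=[O:1].Clc1ccc([NH:6][CH3:8])cc1`

Taken from left to right as drawn, each of the two reactions is an uncatalysed transfer of two hydrogens from an alcohol to an imine.

One group separates the isopropyl member from the 4-chlorophenyl member: the substituent on N6, isopropyl in one and 4-chlorophenyl in the other. On the left-hand side of each reaction stand ethanol and an imine whose N6 is joined to the methylene carbon C8 by a double bond. On the right-hand side stand acetaldehyde and a secondary amine in which N6 bears the former H1 and C8 is part of a methyl group. Two bonds are new on the right-hand side, H7-C8 and H1-N6; two bonds of the left-hand side are gone, H7-C7 and O1-H1. C7-O1, a single bond in ethanol, is a double bond in acetaldehyde, and C8-N6, a double bond in the imine, is a single bond in the amine. The changed group stands directly on N6, one of the atoms whose bonds change, and it holds that place on both sides, in the imine and in the amine. The isopropyl group is attached to N6 through its central carbon, the 4-chlorophenyl group through a ring carbon, with the chlorine on the ring position opposite that carbon.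

Both reaction energies are defined alike: the difference between the separate, relaxed molecules of the two sides, with the left-hand side subtracted; the structures of reactants and products were optimised once, in the gas phase, and both media use them; the level B3LYP-D3(BJ)/def2-SVP and electronic energy are common to the four reaction energies; two reaction energies within 1.0 kcal/mol of each other are too close to call; otherwise the more negative one is named as the lower. The reaction energies in the gas phase are -9.2 kcal/mol (the isopropyl member) and -14.7 kcal/mol (the 4-chlorophenyl member); the two differ by 5.5 kcal/mol, with the 4-chlorophenyl member the lower. The isopropyl member's reaction energy in a conductor-like polarizable continuum model of acetonitrile amounts to -8.8 kcal/mol, the 4-chlorophenyl member's to -15.6 kcal/mol; the difference comes to 6.8 kcal/mol, and the lower value belongs to the 4-chlorophenyl member. Run the 4-chlorophenyl member's reaction forwards and the isopropyl member's backwards, on paper: the energy of that exchange is the 4-chlorophenyl member's reaction energy less the isopropyl member's. The step from the gas phase to the conductor-like model of acetonitrile changes the reaction energy of the isopropyl member by +0.4 kcal/mol and that of the 4-chlorophenyl member by -0.9 kcal/mol; the difference reads -5.5 kcal/mol in the gas phase and -6.8 kcal/mol in the conductor-like model of acetonitrile and so changes by 1.3 kcal/mol. Within the class (136 counted pairs from 126 reactions), this change of medium shifts a reaction energy by 0.6 kcal/mol and the difference within a pair by 0.5 kcal/mol, median sizes; in eight pairs out of ten the difference changes by at most 1.0 kcal/mol; a lower member is named in the gas phase in 93 pairs; in the conductor-like model of acetonitrile that member stays lower in 91, gives way in none, and the call is too close in 2; the pairs counted for the class include this pair. If a pair is a new one of this class, no correction is applied: the difference in the gas phase is taken over in the conductor-like model of acetonitrile, and eight times out of ten that misses by 1.0 kcal/mol or less; the ranking is kept in 91 of 93 ranked pairs; single reaction energies are shifted more, but less than twice as much: 0.6 kcal/mol against 0.5 kcal/mol in the median; the 1.0 kcal/mol reflects how the differences scatter, not how accurate the continuum model is. The rule, applied to this pair, misses by 1.3 kcal/mol, outside the 1.0 kcal/mol allowed; the 4-chlorophenyl member stays the lower member, in the gas phase and in the conductor-like model of acetonitrile.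

How often such an estimate holds was counted on some computed cases of the class; for further cases it may hold less often.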